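In `CO[C:7](=[O:2])[CH-:1][N+:4]#[C:6]c1ccc(C(F)(F)F)cc1>>CO[c:7]1[o:2][c:6](-c2ccc(C(F)(F)F)cc2)[n:4][cH:1]1` the bond to be made is C6-O2, and none has to be broken. As drawn, from left to right, this step is a ring closure of a C-acyl nitrile ylide to an oxazole. The reactant is a methyl ester whose carbonyl carbon C7 carries the double-bonded oxygen O2, a methoxy group and C1. C1 bears one hydrogen and the formal negative charge, and it is bonded to N4, which bears the formal positive charge. N4 is joined by a triple bond to C6, and C6 carries a phenyl ring with a trifluoromethyl group in the para position. The atoms O2, C7, C1, N4 and C6 form an open chain with O2 and C6 as its two ends, and the new bond joins these ends. In the product, drawn with alternating bonds, C7-O2 drops to a single bond, C1-C7 rises to a double bond, and C6-N4, triple in the reactant, is a double bond. The product is neutral, with the formal charges on C1 and N4 gone. The closure of C6-O2 creates a five-membered ring of O2, C6, N4, C1 and C7, the oxazole, in which O2 now bonds to both C6 and C7. Counted from the reactant at its lowest located minimum: electronic energies, gas phase, geometries from B3LYP-D3(BJ)/def2-SVP throughout. 7.3 kcal/mol at M06-2X/def2-TZVP, 5.8 kcal/mol at ωB97M-V/def2-TZVP: this step's barrier moves by -1.5 kcal/mol between the two. The moves of 53 steps computed alike in its class have the median -1.9 kcal/mol; the middle eight tenths reach from -3.2 kcal/mol to -1.3 kcal/mol: this step lies inside that span. What carries over to a next step computed alike is the barrier at M06-2X/def2-TZVP plus the class's median, with an allowance of 1.3 kcal/mol, as an estimate of the barrier at ωB97M-V/def2-TZVP: in eight of ten cases or more a counted step stayed within the allowance. Left as they are, this step's two barriers are 1.5 kcal/mol apart; the sum with the median is 5.4 kcal/mol, 0.4 kcal/mol the distance left: within the allowance. This step is itself among the 53 steps counted.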